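`CC(=O)/[CH:6]=[N+:5](/C)[O-:8].FC(F)(F)C(F)(F)[CH:2]=[CH2:3]`

Two bonds have to be made, C6-C2 and O8-C3, in the reaction `CC(=O)/[CH:6]=[N+:5](/C)[O-:8].FC(F)(F)C(F)(F)[CH:2]=[CH2:3]>>CC(=O)[C@@H:6]1[N:5](C)[O:8][CH2:3][C@H:2]1C(F)(F)C(F)(F)F`. The step drawn here, read from left to right, is a 1,3-dipolar cycloaddition of a nitrone to an alkene. The nitrone spreads its dipole over the three atoms C6, N5 and O8. C6 is double-bonded to N5 and bears a hydrogen and an acetyl group. N5 has the formal positive charge and bears a methyl group, while O8, singly bonded to N5, has the formal negative charge. In the alkene, C2 bears a hydrogen and the pentafluoroethyl group, and C3 is the methylene end, double-bonded to C2. The new bonds join the two ends of the dipole to the two alkene carbons: C6 of the nitrone to the substituted carbon C2, and O8 to the methylene end C3. No bond is lost outright in the drawing: C6-N5 drops to a single bond, and C2-C3 drops to a single bond. At the saddle point the reacting atoms form a ring of five atoms. The shape there is endo, with pentafluoroethyl as the reference group, and s-trans, the oxygen of the acetyl carbonyl lying on the side of its bond to C6 away from the double bond C6-N5. The product is a saturated ring in which the formal charges are gone, N5 is neutral, and C6 and C2 are stereocentres.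

In this class two molecules meet at the saddle point; level, geometries and harmonic frequencies: B3LYP-D3(BJ)/def2-SVP; ideal gases, 298.15 K, 1 atm each; barriers count from the separated molecules. From electronic to Gibbs free energy a barrier adds three changes: zero-point energy, thermal enthalpy, and entropy times minus the temperature. For this step the calculation gives 4.4 kcal/mol in electronic energy and 19.4 kcal/mol in free energy: its correction is +15.0 kcal/mol. +14.3 kcal/mol is the entropy term by itself: where two molecules moved and turned freely, one unit does so at the saddle point, and the rest has become vibration. The class is counted over 318 steps: their median correction is +14.6 kcal/mol, and four in five of them fall between +13.6 kcal/mol and +15.5 kcal/mol; the step told here lies inside that range. Adding 14.6 kcal/mol to the electronic barrier of each of these steps gave the one in free energy to within 1.0 kcal/mol in at least four cases in five: the margin to keep. Checked on this step itself: 19.0 kcal/mol from the rule, 19.4 kcal/mol from the calculation, a distance of 0.4 kcal/mol, inside the margin.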